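`CO[C:7]([CH:5]=[CH2:1])=[CH2:2].C1CC1[C:6](C1CC1)=[S:3]`

A methoxy group on C7 and two cyclopropyl groups on C6 are what I look at in `CO[C:7]([CH:5]=[CH2:1])=[CH2:2].C1CC1[C:6](C1CC1)=[S:3]>>CO[C:7]1=[CH:5][CH2:1][S:3][C:6](C2CC2)(C2CC2)[CH2:2]1`.

As drawn, from left to right, this step is a hetero-Diels-Alder reaction of a diene with a thiocarbonyl compound.

On the left, `[CH2:1]=[CH:5][C:7](=[CH2:2])OC` is the diene, a chain of four carbons running C2, C7, C5, C1, with C7 as an inner carbon of that chain. Its two ends, C2 and C1, are bare methylene carbons, and C5 carries one hydrogen. Also on the left, `[S:3]=[C:6](C1CC1)C1CC1` is a thioketone, with C6 doubly bonded to S3, and S3 carries nothing else. On the right stands one molecule, `CO[C:7]1=[CH:5][CH2:1][S:3][C:6](C2CC2)(C2CC2)[CH2:2]1`, a six-membered ring of five carbons and one sulfur. Two bonds are new in it. C2-C6 forms between the methylene end beside the methoxy carbon and the thioketone carbon. C1-S3 forms between the other methylene end and the sulfur. No bond breaks outright in the drawing. C2-C7 drops to a single bond, C5-C1 drops to a single bond, and C6-S3 drops to a single bond. C7-C5 rises to a double bond, and the methoxy group ends up on one carbon of that ring double bond.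

In this class two molecules become one; everything here is at B3LYP-D3(BJ)/def2-SVP in the gas phase, the geometries and harmonic frequencies too; each reaction energy is the difference between the separate, relaxed molecules of the two sides: what the product side has, less what the reactant side has. This step has an electronic reaction energy of -28.2 kcal/mol; with zero-point energy it stands at -24.2 kcal/mol: a correction of +4.0 kcal/mol. The correction is a change in zero-point energy, the energy that every vibration keeps even at absolute zero: where two molecules join, part of their translation and rotation turns into new vibrations, which add to the product side's zero-point energy. Over 30,156 computed steps of every class in which two molecules become one (up to 28 non-hydrogen atoms), the corrections have their median at +4.5 kcal/mol; +3.4 kcal/mol to +5.6 kcal/mol holds four in five; so the rule by the count of molecules reads, for a step of no known class: its electronic reaction energy plus 4.5 kcal/mol, with 1.1 kcal/mol as the margin. That count is mostly of cycloadditions, though, and a whole class of any kind can lie outside its margin. Taken by itself, this class has 160 counted steps with a median correction of +3.9 kcal/mol, and +3.1 kcal/mol to +4.7 kcal/mol holds four in five; this step's own correction lies inside that range. The class's own rule puts the reaction energy with zero-point energy of a further step of the class at its electronic reaction energy plus 3.9 kcal/mol, margin 0.8 kcal/mol, that range's farthest reach from its median, which covers at least four in five of the counted steps; the two margins come from how far the corrections scatter; the error of the level itself is in neither. This step by the count of molecules: -23.7 kcal/mol, against -24.2 kcal/mol from the calculation, a gap of 0.5 kcal/mol, inside the count's margin of 1.1 kcal/mol. The class's rule on this step: -28.2 kcal/mol plus 3.9 kcal/mol gives -24.3 kcal/mol, which lies 0.1 kcal/mol from the computed -24.2 kcal/mol, inside the class's margin of 0.8 kcal/mol; here the class's rule comes nearer.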